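Which bonds have to be made and broken in `C/[CH:7]=[CH:8]/[CH:4]=[CH:3]/Cl.C[N:1]=[O:5]>>C[C@H:7]1[CH:8]=[CH:4][C@@H:3](Cl)[N:1](C)[O:5]1`?

The step drawn here, read from left to right, is a hetero-Diels-Alder reaction of a diene with a heterodienophile.

C3-N1 forms and C7-O5 forms, joining the two molecules. C3-C4 drops to a single bond, C8-C7 drops to a single bond, N1-O5 drops to a single bond, and C4-C8 rises to a double bond. No pair of atoms parts completely. The left-hand molecule is the diene: a chain of four carbons, C3, C4, C8 and C7, with a chlorine atom on C3 and a methyl group on C7. The right-hand molecule is a nitroso compound, its N1 carrying a methyl group and doubly bonded to O5. The product is a six-membered ring of C7, C8, C4, C3, N1 and O5. C3 and C7 are stereocentres in the product as drawn, each with one hydrogen, and O5 bears no substituent.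

Both levels are run on one set of geometries, from B3LYP-D3(BJ)/def2-SVP; each reaction energy is taken between the separate, relaxed molecules of the two sides; electronic energies in the gas phase are used throughout. This step's reaction energy reads -26.5 kcal/mol at B3LYP/def2-SVP and -33.7 kcal/mol at B3LYP-D3(BJ)/def2-SVP; the shift is -7.2 kcal/mol. In this class, with 648 steps counted, the median shift is -6.7 kcal/mol and eight of ten fall between -8.3 kcal/mol and -5.1 kcal/mol; among those counted, this step lies inside that span. As to a further step of the class, the class's rule gives its reaction energy at B3LYP-D3(BJ)/def2-SVP as the one at B3LYP/def2-SVP less 6.7 kcal/mol, usually to within 1.6 kcal/mol, that span's farthest reach from its median; it is the shift's spread that the margin measures: how near either level comes to the true value is another matter. On this step: -26.5 kcal/mol less 6.7 kcal/mol gives -33.2 kcal/mol; the value computed at B3LYP-D3(BJ)/def2-SVP is -33.7 kcal/mol; the difference, 0.5 kcal/mol, is inside the margin.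

How often such an estimate holds was counted on some computed cases of the class; for further cases it may hold less often.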